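Two unlike bridgehead carbons stand out in the reaction as drawn, `COC(=O)O[C@H]1C[C@@H:6]2[N:5]=[N:9][C@@:3]1(C)[N:1]=[N:4]2>>COC(=O)O[C@H]1C[CH:6]=[N:5][N:9]=[C:3]1C.[N:4]#[N:1]`: C3 carries a methyl group and C6 carries one hydrogen. As drawn, from left to right, this step is a retro-Diels-Alder loss of dinitrogen from the bicyclic adduct of an azine and an alkene. The reactant, `COC(=O)O[C@H]1C[C@H:6]2[N:4]=[N:1][C@:3]1(C)[N:9]=[N:5]2`, is a bicycle whose two bridgehead carbons are joined by three bridges of two atoms each. One bridge is the nitrogen pair N1 and N4, joined by a double bond. A second is the nitrogen pair N5 and N9, also joined by a double bond. The third is a bridge of two carbons. Any two of the bridges make up a six-membered ring, so the reactant holds three such rings. At the nitrogen ends, N1 and N9 are bonded to C3, while N4 and N5 are bonded to C6.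

The two-carbon bridge is unsymmetrical as drawn. Its carbon bonded to C3 bears one hydrogen and a methyl carbonate group, attached through an oxygen atom. Its carbon bonded to C6 is a methylene group. C3 therefore has a methyl group on it and the oxygen-bearing carbon beside it, whereas C6 has a hydrogen on it and the methylene group beside it.

Two bonds break in this step: C3-N1 and N4-C6. No bond forms between atoms that were apart in the reactant. The two breaking bonds release N1 and N4 as dinitrogen, `[N:4]#[N:1]`, in which N1-N4 is a triple bond. The remaining atoms stay in one six-membered ring, `COC(=O)O[C@H]1C[CH:6]=[N:5][N:9]=[C:3]1C`, made up of C3, N9, N5, C6 and the two carbons of the former carbon bridge. Within that ring, C3-N9 rises to a double bond, C6-N5 rises to a double bond, and N5-N9 drops to a single bond. C3 keeps its methyl group and C6 keeps its hydrogen, each now on a doubly bonded carbon. C3 and C6 are stereocentres in the drawn reactant and carry no such mark in the drawn product, while the carbon bearing the methyl carbonate group keeps its mark and stays next to C3.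

Energies are electronic, at B3LYP-D3(BJ)/def2-SVP in the gas phase, counted from the minimum at the reactant end of the path; how far a bond has come means the share made of its change in Wiberg bond order between the path's two ends. The step has a barrier of 8.5 kcal/mol and a reaction energy of -35.8 kcal/mol. At the saddle point C3-N1 measures 1.82 Å (bond order 0.55) and N4-C6 measures 1.79 Å (bond order 0.59). The 376 steps of its class, computed alike, have a median of 39% for how far the two breaking bonds have come at the saddle point, and eight of ten lie between 36% and 42%; here it is 41% on the mean: this step lies at the upper edge of that span, within a point of its end. Of these steps the half with a reaction energy of -35.3 kcal/mol or under has its saddle points at a median of 38%, the other half at 39%: within a point of each other: in this class the two halves do not part; this step is of the more downhill half. Beside two other classes computed alike, from the most downhill on, each with its median reaction energy and the median of how far the bonds have come at its saddle points: this step's own class, 376 steps: -35.3 kcal/mol, 39%; 64 steps of the kind a 1,3-dipolar cycloaddition of a diazo compound to a thiocarbonyl group: -21.1 kcal/mol, 32%; 494 steps of the kind a retro-hetero-Diels-Alder loss of carbon dioxide from a 3,6-dihydro-2-pyranone to a diene: -0.4 kcal/mol, 53%. Within 3 points of the median of this step's class: there lie eight of ten or more of its steps, and so much a next step of the class has to allow for.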